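`C1C[C@H:3]2[N:5]=[N:2][C@@H:8]1[CH:4]=[N:7]2>>C1C[CH:3]=[N:7][CH:4]=[CH:8]1.[N:2]#[N:5]`

`COC[C@@H]1C[C@H:8]2[CH:4]=[N:7][C@@H:3]1[N:5]=[N:2]2>>COC[C@@H]1C[CH:8]=[CH:4][N:7]=[CH:3]1.[N:2]#[N:5]`

As drawn, from left to right, either reaction is a retro-Diels-Alder loss of dinitrogen from the bridged adduct of an azine and an alkene or allene.

The single change between the two structures lies on the saturated bridge: the carbon bonded to C3 carries two hydrogens in the hydrogen member, and one hydrogen and a methoxymethyl group in the methoxymethyl member. Each reactant is a bicycle in which the bridgehead carbons C3 and C8 are joined by three bridges of two atoms each. One bridge is N5 and N2, linked by a double bond; another is N7 and C4, also linked by a double bond; the third is two saturated carbons. C3 is bonded to N5 and N7, and C8 to N2 and C4. In both members the bonds C8-N2 and N5-C3 break, and no bond forms between atoms that were apart. The methoxymethyl group stands on a carbon next to C3, an atom of a breaking bond, and that carbon has no breaking bond of its own. The products are dinitrogen, from N2 and N5, whose double bond becomes a triple bond, and a six-membered ring of five carbons and N7. In that ring C3-N7 rises to a double bond, C8-C4 rises to a double bond, and N7-C4 drops to a single bond.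

One set of geometries, from B3LYP-D3(BJ)/def2-SVP, serves both levels; no lower barrier is named where the two lie within 1.0 kcal/mol; every barrier below is an electronic energy in the gas phase; the two barriers have the same kind of zero: the reactant at its lowest located minimum.

For the hydrogen member the barrier at B3LYP/def2-SVP is 7.5 kcal/mol, for the methoxymethyl member it is 9.5 kcal/mol: the two lie 2.0 kcal/mol apart, and the hydrogen member has the lower barrier.

At B3LYP-D3(BJ)/def2-SVP the barrier is 7.7 kcal/mol for the hydrogen member and 9.1 kcal/mol for the methoxymethyl member, a gap of 1.4 kcal/mol with the hydrogen member as the lower.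

Between B3LYP/def2-SVP and B3LYP-D3(BJ)/def2-SVP the two barriers move by +0.2 kcal/mol (the hydrogen member) and -0.4 kcal/mol (the methoxymethyl member); taken as the methoxymethyl member's barrier less the hydrogen member's, the gap is +2.0 kcal/mol at B3LYP/def2-SVP and +1.4 kcal/mol at B3LYP-D3(BJ)/def2-SVP, a move of 0.6 kcal/mol.

Taking the counted pairs of the class together, 416 pairs of 385 reactions, the same change of level moves a barrier by 0.3 kcal/mol in the median and a pair's gap by 0.1 kcal/mol, sizes without sign; eight of ten gaps move by 0.3 kcal/mol or less; 70 of the pairs have a gap that is called at B3LYP/def2-SVP: at B3LYP-D3(BJ)/def2-SVP the order is kept in 51 of these, turned round in none and too close to call in 19; this pair is among those counted.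

With a further pair of the class in view, carry the gap over from B3LYP/def2-SVP to B3LYP-D3(BJ)/def2-SVP unchanged and allow 0.3 kcal/mol, which covers eight cases of ten; a barrier by itself moves by 0.3 kcal/mol in the median, at least twice as far as a gap (0.1 kcal/mol); these numbers are on the change of level alone, not on how true either level is.

This pair's gap moves by 0.6 kcal/mol, beyond the allowance of 0.3 kcal/mol; the pair's order holds: the hydrogen member has the lower barrier at B3LYP/def2-SVP and at B3LYP-D3(BJ)/def2-SVP.

How often such an estimate holds was counted on some computed cases of the class; for further cases it may hold less often.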